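Problem: for the rearrangement `C[O:7][C:2](C)(C)[C:4](=O)[NH:8]C>>C[O:7][C:4](=O)[C:2](C)(C)[NH:8]C`, how high is the barrier, and how long are the four changing bonds C2-N8, C4-O7, C2-O7 and N8-C4 at the transition state? The convention for the answer is this: the level is B3LYP-D3/TZVP in the gas phase and the energies are given in electronic energy, unless something else is named; a barrier is counted from the reactant as the data set optimised it on its own. The RGD1 data set reports no path followed from this saddle point at a DFT level; it assigned the saddle point to this reaction with a trained classifier; the energies, at B3LYP-D3/TZVP, are the set's own, and the bond orders and charges are ours, at B3LYP-D3(BJ)/def2-SVP on the set's geometries.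

Solution. Begin with the drawn structures. In the reactant `C[NH:8][C:4](=O)[C:2](C)(C)[O:7]C` the carbon C2 carries two methyl groups, the methoxy oxygen O7 and the carbonyl carbon C4, and C4 carries the methylamino nitrogen N8. In the product `C[NH:8][C:2](C)(C)[C:4](=O)[O:7]C` the two heteroatoms have changed places: N8 sits on C2 and O7 sits on C4. The bond between C2 and C4 is there on both sides. Two bonds form, C2-N8 and C4-O7. Two bonds break, C2-O7 and N8-C4. The reacting atoms C2, O7, C4 and N8 make up a ring of four atoms at the transition state, and the product side is one molecule.

What does this suggest for the height of the barrier? The forecaster reasoned that a ring of four atoms is an awkward arrangement for exchanging four bonds at once. It reasoned that the departure of nitrogen from the carbonyl carbon gives up the strongest stabilisation of the reactant. The forecaster thought that the methyl groups on C2 would help only slightly with positive character there, and that the carbonyl carbon would accept the incoming oxygen readily. With no good means of separating charge in the gas phase, the barrier was expected to be very high.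

The calculation gives a barrier in electronic energy at B3LYP-D3/TZVP in the gas phase (above the reactant as the data set optimised it on its own) that comes to 77.4 kcal/mol. On the height of the barrier: the blind forecast of 60.0 kcal/mol for the barrier in electronic energy at B3LYP-D3/TZVP in the gas phase (above the reactant as the data set optimised it on its own) lies 17.4 kcal/mol under the calculated value. For the difference between the two sides the calculation gives a reaction energy in electronic energy at B3LYP-D3/TZVP in the gas phase (between the molecules of the two sides, each as the data set optimised it on its own) that comes to 3.5 kcal/mol. For the way back it gives a reverse barrier in electronic energy at B3LYP-D3/TZVP in the gas phase (above the product as the data set optimised it on its own) that comes to 74.0 kcal/mol.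

What does the ring look like at the saddle point? The forecaster judged that attack on C4 should be the easier of the two bond formations, and it expected the new carbon-oxygen contact to be stretched well beyond a normal single bond. The forecaster argued that the amide carbon-nitrogen bond is short in the reactant, and that it would need only some stretching before the new bonds take over.

The calculated saddle point has C2-N8 at 2.32 Å and C4-O7 at 1.58 Å and C2-O7 at 2.27 Å and N8-C4 at 1.47 Å at the transition state. On the forming bond at the carbonyl carbon: the forecast of 2.00 Å for C4-O7 is 0.42 Å longer than the calculated value. On the breaking bond at the carbonyl carbon: the forecast of 1.85 Å for N8-C4 is 0.38 Å longer than the calculated value.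

How far has each bond changed in this one picture? For the terms used next, by bond order is meant the Wiberg bond order in the IAO basis, by charge the IAO charge, at B3LYP-D3(BJ)/def2-SVP on the data set's geometries. On the two bonds of the oxygen: C2-O7 has made 83% of its change in bond order at the transition state, and C4-O7 has made 58% of its change in bond order. On the two bonds of the nitrogen: N8-C4 has made 27% of its change in bond order, and C2-N8 has made 22% of its change in bond order. The oxygen's old and new bonds compare as follows: C2-O7 at the transition state, 2.27 Å, is longer than C4-O7, 1.58 Å. On the two breaking bonds: the bond order of C2-O7 at the transition state, 0.18, is smaller than that of N8-C4, 0.90. The carbon that the oxygen leaves bears a charge of 0.26 e on C2 at the transition state, and the oxygen bears a charge of -0.48 e on O7. Over the whole ring, the four forming and breaking bonds have made 47% of their change in bond order on average, and the saddle point is central. The unevenness among the four bonds is expressed by a synchronicity of 0.68 at the transition state.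

The answer: a barrier of 77.4 kcal/mol in electronic energy at B3LYP-D3/TZVP in the gas phase (above the reactant as the data set optimised it on its own); C2-N8 at 2.32 Å and C4-O7 at 1.58 Å and C2-O7 at 2.27 Å and N8-C4 at 1.47 Å at the transition state.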